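`CO/[CH:10]=[CH:4]/C.C[C:5](=[O:7])[O:2][OH:9]>>CO[C@H:10]1[C@H:4](C)[O:9]1.C[C:5]([OH:7])=[O:2]`

`C/[CH:4]=[CH:10]/C.C[C:5](=[O:7])[O:2][OH:9]>>C[C@@H:4]1[C@@H:10](C)[O:9]1.C[C:5]([OH:7])=[O:2]`

The two reactions drawn here belong to one class: read from left to right, each is an epoxidation of an alkene by a peracid (the Prilezhaev reaction).

The single change between the two structures is the group on C10: a methoxy group in the methoxy member, a methyl group in the methyl member. C10 is a carbon of the reacting double bond, so the changed group stands directly on an atom that gains a bond to oxygen. In both members, the other alkene carbon, C4, carries a methyl group and one hydrogen, and C10 also carries one hydrogen. The partner in both is peracetic acid: its carbon C5 is double-bonded to O7 and single-bonded to O2, and O2 is joined to O9, which bears H9. The bond changes are the same in both members. The O9-O2 bond breaks, and the C4-O9 and C10-O9 bonds form. The O9-H9 bond breaks and the H9-O7 bond forms. C4-C10 drops to a single bond, C5-O7 drops to a single bond, and O2-C5 rises to a double bond. One product is an epoxide, a three-membered ring of C4, C10 and O9, with the varied group still on C10. The other is acetic acid, with the former H9 now on O7.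

Electronic energy and the level B3LYP-D3(BJ)/def2-SVP hold for every barrier here; gaps of 1.0 kcal/mol or less are left uncalled; the zero of both barriers is the separated molecules; one set of geometries, from the gas phase, serves both media.

For the methoxy member the barrier in the gas phase is 6.9 kcal/mol, for the methyl member it is 10.5 kcal/mol, a gap of 3.6 kcal/mol with the methoxy member as the lower.

In a conductor-like polarizable continuum model of toluene the barrier is 6.3 kcal/mol for the methoxy member and 9.4 kcal/mol for the methyl member; the methoxy member's is the lower by 3.1 kcal/mol.

Set against the gas phase, the conductor-like model of toluene moves the methoxy member's barrier by -0.6 kcal/mol and the methyl member's by -1.1 kcal/mol; the gap, the methyl member's barrier less the methoxy member's, goes from +3.6 kcal/mol to +3.1 kcal/mol: a move of 0.5 kcal/mol.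

With 549 pairs of 402 reactions of this class counted, the sizes of the moves have these medians: 0.8 kcal/mol for a barrier, 0.3 kcal/mol for a gap; for eight of ten gaps the move is 0.7 kcal/mol or less; 388 of the pairs have a gap that is called in the gas phase: in the conductor-like model of toluene the order is kept in 357 of these, turned round in none and too close to call in 31; this pair is one of those counted.

Turning to a further pair of the class, what the gap is in the gas phase serves as the estimate in the conductor-like model of toluene, and 0.7 kcal/mol is what eight of ten keep within; a barrier by itself moves by 0.8 kcal/mol in the median, at least twice as far as a gap (0.3 kcal/mol); none of these numbers says how accurate the continuum model is.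

This pair's own move of the gap, 0.5 kcal/mol, lies within the 0.7 kcal/mol of eight in ten; and the order stands: the lower barrier is the methoxy member's in the gas phase and in the conductor-like model of toluene.

How often such an estimate holds was counted on some computed cases of the class; for further cases it may hold less often.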